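What happens to each atom of this bicyclic molecule when it gives off carbon dioxide?

Start with what is drawn at the reacting atoms: `CC(=O)OC[C@H]1[C@H](C)[C@H:6]2[C:9](=O)[O:8][C@@H:5]1[CH:7]=[CH:1]2>>O=[C:9]=[O:8].CC(=O)OC[C@H]1[C@H](C)[CH:6]=[CH:1][CH:7]=[CH:5]1`.

The step drawn here, read from left to right, is a retro-Diels-Alder loss of carbon dioxide from the bicyclic adduct of a 2-pyrone and an alkene.

C6 and C5 are the two bridgeheads of the bicycle, and each carries one hydrogen. C6 is bonded to the carbonyl carbon C9, to the alkene carbon C1 and to a ring carbon that bears a methyl group. C5 is bonded to the ring oxygen O8, to the alkene carbon C7 and to a ring carbon that bears an acetoxymethyl group. Three bridges of two atoms each link C6 and C5: the ester bridge of C9 and O8, the alkene bridge of C1 and C7, and a saturated bridge made of the two substituted ring carbons. C9 also carries a doubly bonded oxygen.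

The right-hand side holds two molecules. One is carbon dioxide, `O=[C:9]=[O:8]`, built from C9, O8 and the carbonyl oxygen of the ester bridge. The other is `CC(=O)OC[C@@H]1C=CC=C[C@H]1C`, a cyclohexadiene whose six-membered carbon ring has the acetoxymethyl and methyl groups on neighbouring carbons.

Two bonds break: C6-C9 and C5-O8. No two atoms that were unbound on the left are joined on the right; what is new lies in the order of bonds already present. C6-C1 rises to a double bond, and C7-C5 rises to a double bond. C1-C7 drops to a single bond. O8-C9 rises to a double bond. The diene runs along C6, C1, C7 and C5, with the methyl-bearing carbon next to C6 and the acetoxymethyl-bearing carbon next to C5.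

Reaction energies are differences between the separate, relaxed molecules of the two sides; both levels are run on one set of geometries, from B3LYP-D3(BJ)/def2-SVP; all energies are electronic energies in the gas phase.

At B3LYP/def2-SVP this step's reaction energy is -8.0 kcal/mol; at B3LYP-D3(BJ)/def2-SVP it is -0.3 kcal/mol; that is a shift of +7.7 kcal/mol.

Among the 384 steps counted for this class, the same change of level shifts the reaction energy by +6.2 kcal/mol in the median, by +5.5 kcal/mol to +7.2 kcal/mol in eight of ten; this step is among those counted and lies over that span.

As to a further step of the class, the reaction energy at B3LYP-D3(BJ)/def2-SVP is estimated as the one at B3LYP/def2-SVP plus 6.2 kcal/mol, allowing 1.0 kcal/mol (how far the span above reaches from its median); the margin tells how well the one level can stand in for the other in this class, not how accurate either is.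

For this step the rule yields -8.0 kcal/mol plus 6.2 kcal/mol, that is -1.8 kcal/mol; the value computed at B3LYP-D3(BJ)/def2-SVP is -0.3 kcal/mol; 1.5 kcal/mol apart, outside the margin.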